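Looking at `C=[C:5]=[CH:9][C:3](O)(O)[CH:6]=O` and `C=[C:5]([CH:6]=O)[CH:9]=[C:3](O)O`, the forecaster thought at once of a formyl group that walks along a three-carbon chain. The drawn structures say this much. C6 is the aldehyde carbon, and it sits on C3, the carbon with the two hydroxyl groups. C9 joins C3 to C5, the middle carbon of the allene. In the product C6 is attached to C5, so C3-C6 breaks and C5-C6 forms. C3-C9 rises to a double bond and C5-C9 drops to a single bond. The reacting atoms C3, C9, C5 and C6 form a ring of four atoms at the transition state.

Now the reasoning behind the guesses, for my own later reference. The forecaster pictured one bridging transition state in which the formyl carbon would be partly bonded to both ends of the chain. It reasoned that a shift of this kind should be costly, since the migrating carbon would have to keep two partial bonds across a long span. Two features were expected to soften the cost. The forecaster argued that the two hydroxyl groups should stabilise positive character at their carbon while the formyl group would take up the negative counterpart. The forecaster also assumed that the step would release energy, since cumulated double bonds would give way to a conjugated system. That release was expected to pull the transition state toward the reactant side, but the forecaster judged that the geometric demand of the bridge would keep it in the middle. For the lengths, the forecaster expected the breaking bond to be stretched and the forming bond to be the longer of the two.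

Geometry comes up front in the calculation. At the start, the optimised structure has a C3-C6 distance of 1.54 Å at the reactant end of the path. The saddle point shows a C3-C6 distance of 1.78 Å at the transition state. On this breaking bond: the forecast of 2.05 Å for C3-C6 came out 0.27 Å too long. The other partial bond appears with a C5-C6 distance of 1.84 Å, and the path ends with a C5-C6 distance of 1.50 Å at the product end of the path. The blind forecast of 2.20 Å for C5-C6 at the transition state came out 0.36 Å too long.

How far have the two bonds come at the saddle point? A note on terms: by bond order is meant the Wiberg bond order in the IAO basis, by charge the IAO charge, at B3LYP-D3(BJ)/def2-SVP. The calculation finds C5-C6 with a bond order of 0.51 at the transition state and C3-C6 with a bond order of 0.52. In terms of progress, on average the two forming and breaking bonds stand at 46% of their change in bond order. As for where the saddle point lies on the path, the blind forecast that the transition state would be central holds: the saddle point is central.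

What remains is the energy. Convention for these notes: energies are given in electronic energy at ωB97M-V/def2-TZVP//B3LYP-D3(BJ)/def2-SVP in the gas phase, unless something else is named, and a barrier is counted from the minimum at the reactant end of the path. Between its two ends the step has a reaction energy in electronic energy between the minima at the two ends of the path at ωB97M-V/def2-TZVP//B3LYP-D3(BJ)/def2-SVP in the gas phase that comes to -18.1 kcal/mol. Across the three methods, the barrier in electronic energy above the minimum at the reactant end of the path in the gas phase, always with the saddle point and the minima on both sides as optimised at B3LYP-D3(BJ)/def2-SVP, comes to 52.6 kcal/mol at B3LYP-D3(BJ)/def2-SVP, 53.2 kcal/mol at M06-2X/def2-TZVP and 55.1 kcal/mol at ωB97M-V/def2-TZVP. For the height of the climb, the blind forecast of 32.0 kcal/mol for the barrier in electronic energy above the minimum at the reactant end of the path at ωB97M-V/def2-TZVP//B3LYP-D3(BJ)/def2-SVP in the gas phase came out 23.1 kcal/mol too low.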